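`C/[N:5]=[N+:6](\C)[N-:9]C(=O)C(F)(F)F.CO[C:3]#[CH:1]>>CO[C:3]1=[CH:1][N:9](C(=O)C(F)(F)F)[N:6](C)[N:5]1C`

`COC(=O)[N-:9]/[N+:6](C)=[N:5]/C.CO[C:3]#[CH:1]>>COC(=O)[N:9]1[N:6](C)[N:5](C)[C:3](OC)=[CH:1]1`

The pair shown is made of two reactions of a single class: from left to right as drawn, a 1,3-dipolar cycloaddition of an azimine to an alkyne each time.

Reading these as a bench chemist, I start with what the two reactions share. Each takes the same alkyne, with a hydrogen on C1 and a methoxy group on C3. Each also takes a chain of three nitrogens: N5 and N6 carry a methyl group apiece, N6 has the formal plus charge, and N9 has the formal minus charge. Those two molecules make up the left-hand side. The right-hand side is a single molecule built on a ring of five atoms: N9, N6, N5, C3 and C1. It has no formal charges, so the plus on N6 and the minus on N9 are gone.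

Two bonds are new on the right, and they are the same in both reactions: N5-C3 and N9-C1. N5-N6 drops to a single bond. C3-C1 is a triple bond on the left and a double bond on the right. No pair of atoms bonded on the left ends up unbonded.

The one group that changes is the acyl group on N9: trifluoroacetyl in the trifluoroacetyl member, methoxycarbonyl in the methoxycarbonyl member. It sits directly on N9, an atom that gains a bond, on both sides of each reaction. On the right, that puts it on a ring nitrogen next to C1. Its carbonyl carbon is the atom bonded to N9. The part that differs, a trifluoromethyl group in one member and a methoxy group in the other, stands on that carbonyl carbon, one bond further off.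

Lower means further towards the negative; at 1.0 kcal/mol or less apart, two reaction energies are too close to call; the structures of reactants and products were optimised once, at B3LYP-D3(BJ)/def2-SVP, and both levels use them; gas phase and electronic energy are common to the four reaction energies; either member's reaction energy is a difference between the separate, relaxed molecules of the two sides: right-hand side less left-hand side.

At B3LYP/def2-SVP the trifluoroacetyl member shows a reaction energy of -65.0 kcal/mol, the methoxycarbonyl member one of -66.9 kcal/mol; the difference comes to 1.9 kcal/mol, and the lower value belongs to the methoxycarbonyl member.

The trifluoroacetyl member has a reaction energy of -72.2 kcal/mol at B3LYP-D3(BJ)/def2-SVP, the methoxycarbonyl member one of -73.6 kcal/mol, so that the methoxycarbonyl member lies 1.4 kcal/mol lower.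

On paper, the methoxycarbonyl member's reaction forwards and the trifluoroacetyl member's backwards add up to an exchange, whose energy is the methoxycarbonyl member's reaction energy less the trifluoroacetyl member's.

From B3LYP/def2-SVP to B3LYP-D3(BJ)/def2-SVP, -7.2 kcal/mol is the shift of the trifluoroacetyl member's reaction energy and -6.7 kcal/mol that of the methoxycarbonyl member's; that takes the difference from -1.9 kcal/mol to -1.4 kcal/mol: a change of 0.5 kcal/mol.

From 377 reactions of this class 570 pairs were formed and counted: by size, reaction energies shift by 8.0 kcal/mol in the median and differences change by 0.4 kcal/mol; eight in ten differences change by no more than 0.9 kcal/mol; a lower member is named at B3LYP/def2-SVP in 460 pairs; at B3LYP-D3(BJ)/def2-SVP that member stays lower in 424, gives way in none, and the call is too close in 36; that count includes this pair.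

For a pair of the class that was not counted, the difference at B3LYP-D3(BJ)/def2-SVP can be put equal to the one at B3LYP/def2-SVP, a rule that is off by 0.9 kcal/mol or less eight times out of ten; the ranking is kept in 424 of 460 ranked pairs; for a single reaction energy the median shift is 8.0 kcal/mol, two times the difference's 0.4 kcal/mol or more; agreement between the two settings is counted; the accuracy of either level is a separate matter.

The rule, applied to this pair, misses by 0.5 kcal/mol, within the 0.9 kcal/mol allowed; the ranking is the same both times: the methoxycarbonyl member lies lower at B3LYP/def2-SVP and at B3LYP-D3(BJ)/def2-SVP.

How often such an estimate holds was counted on some computed cases of the class; for further cases it may hold less often.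

With the geometries unchanged, a better level, ωB97M-V/def2-TZVP, gives reaction energies of -69.9 kcal/mol for the trifluoroacetyl member and -73.1 kcal/mol for the methoxycarbonyl member.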